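Which bonds have to be made and broken in `COC[C:8]#[N+:7][S-:1].FC(F)(F)[N:3]=[CH2:5]>>COC[C:8]1=[N:7][S:1][N:3](C(F)(F)F)[CH2:5]1`? Two bonds form, C8-C5 and S1-N3. C5-N3 drops to a single bond, and C8-N7, drawn triple on the left, stands double on the right. No pair of atoms comes apart altogether in this drawing.

What do the two partners bring to these bonds? In the first, N7 stands between C8 and S1, with a formal plus charge on N7 and a formal minus charge on S1, and C8 carries the methoxymethyl group. In the second, N3 bears the trifluoromethyl group and C5 is a methylene end. The product closes a ring of five atoms: C8, N7, S1, N3 and C5. As drawn, from left to right, this step is a 1,3-dipolar cycloaddition of a nitrile sulfide to an imine. This way round is one of two ways in which these two partners could add; calculation alone does not settle which way such partners take in an experiment.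

At which level was the geometry found? The saddle point and the minima on both sides were optimised at B3LYP-D3(BJ)/def2-SVP in the gas phase. Every other level in this account is a single point on those geometries, which stay fixed throughout. Unless the sentence names something else, read every energy as electronic energy at B3LYP-D3(BJ)/def2-SVP in the gas phase and every barrier as measured from the separated molecules.

How high is the barrier at the geometry's own level, and what is the reaction energy there? The calculation gives a 4.9 kcal/mol barrier in electronic energy above the separated molecules at B3LYP-D3(BJ)/def2-SVP in the gas phase. For the whole step it has a reaction energy that comes to -35.9 kcal/mol in electronic energy between the separate, relaxed molecules of the two sides at B3LYP-D3(BJ)/def2-SVP in the gas phase.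

What do those two numbers read with another basis set? The next level keeps the functional of the geometry and changes the basis set. The saddle point now stands at a 5.9 kcal/mol barrier in electronic energy above the separated molecules at B3LYP-D3(BJ)/6-31G(d)//B3LYP-D3(BJ)/def2-SVP in the gas phase. The step as a whole comes out as a reaction energy that comes to -35.1 kcal/mol in electronic energy between the separate, relaxed molecules of the two sides at B3LYP-D3(BJ)/6-31G(d)//B3LYP-D3(BJ)/def2-SVP in the gas phase.

What does a second functional give on that basis set? The computed climb is a 10.1 kcal/mol barrier in electronic energy above the separated molecules at M06-2X/6-31G(d)//B3LYP-D3(BJ)/def2-SVP in the gas phase. Next to it stands a reaction energy that comes to -40.1 kcal/mol in electronic energy between the separate, relaxed molecules of the two sides at M06-2X/6-31G(d)//B3LYP-D3(BJ)/def2-SVP in the gas phase. Set against B3LYP-D3(BJ)/def2-SVP, M06-2X/6-31G(d)//B3LYP-D3(BJ)/def2-SVP raises the barrier, counted from the separated molecules, by 5.2 kcal/mol; both barriers are in electronic energy in the gas phase.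

Three levels remain, with a third functional taken through three basis sets. What does each one say about this saddle point?

The basis set of the geometry comes up again here, and with it the saddle point lies at a 9.4 kcal/mol barrier in electronic energy above the separated molecules at ωB97X-D/def2-SVP//B3LYP-D3(BJ)/def2-SVP in the gas phase. The product side brings a reaction energy that comes to -41.5 kcal/mol in electronic energy between the separate, relaxed molecules of the two sides at ωB97X-D/def2-SVP//B3LYP-D3(BJ)/def2-SVP in the gas phase. Set against B3LYP-D3(BJ)/def2-SVP, ωB97X-D/def2-SVP//B3LYP-D3(BJ)/def2-SVP raises the barrier, counted from the separated molecules, by 4.5 kcal/mol; both barriers are in electronic energy in the gas phase.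

The second basis set of this group yields an 11.6 kcal/mol barrier in electronic energy above the separated molecules at ωB97X-D/6-311+G(d,p)//B3LYP-D3(BJ)/def2-SVP in the gas phase. For the step as a whole there is a reaction energy that comes to -37.5 kcal/mol in electronic energy between the separate, relaxed molecules of the two sides at ωB97X-D/6-311+G(d,p)//B3LYP-D3(BJ)/def2-SVP in the gas phase. Set against B3LYP-D3(BJ)/def2-SVP, ωB97X-D/6-311+G(d,p)//B3LYP-D3(BJ)/def2-SVP raises the barrier, counted from the separated molecules, by 6.7 kcal/mol; both barriers are in electronic energy in the gas phase.

The third basis set remains, and the same structures now yield a 12.6 kcal/mol barrier in electronic energy above the separated molecules at ωB97X-D/def2-TZVP//B3LYP-D3(BJ)/def2-SVP in the gas phase. The two sides of the step stand apart by a reaction energy that comes to -38.8 kcal/mol in electronic energy between the separate, relaxed molecules of the two sides at ωB97X-D/def2-TZVP//B3LYP-D3(BJ)/def2-SVP in the gas phase. Set against B3LYP-D3(BJ)/def2-SVP, ωB97X-D/def2-TZVP//B3LYP-D3(BJ)/def2-SVP raises the barrier, counted from the separated molecules, by 7.7 kcal/mol; both barriers are in electronic energy in the gas phase.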